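`[Cl:5][C:8][Cl:9].[CH:1]#[CH:3]>>[Cl:5][C:8]1([Cl:9])[CH:1]=[CH:3]1`

`[Cl:5][C:8][Cl:9].Br[C:3]#[CH:1]>>Br[C:3]1=[CH:1][C:8]1([Cl:5])[Cl:9]`

One class holds both reactions shown: taken from left to right as drawn, either one is an addition of a singlet carbene to an alkyne (a cyclopropene forms).

The single change between the two structures is the group on C3: a hydrogen atom in the hydrogen member, a bromine atom in the bromo member. On the left-hand side of each reaction stand two molecules: the carbene, whose carbon C8 carries Cl5 and Cl9, and the alkyne, whose carbons C1 and C3 share a triple bond. On the right-hand side stands one molecule, a cyclopropene with a three-membered ring. In both members, two new bonds form on the way from the drawn left-hand side to the drawn right-hand side: C8-C1 and C8-C3. No bond is gone. C1-C3, triple on the left-hand side, is a double bond on the right-hand side. The changed group sits directly on an atom whose bonds change: on C3 of the alkyne on the left-hand side, and on C3 of the ring, bonded to both C1 and C8, on the right-hand side.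

Lower means more negative or less positive, and a lower member is named only where the two differ by more than 1.0 kcal/mol; either member's reaction energy is a difference between the separate, relaxed molecules of the two sides: right-hand side less left-hand side; the four numbers rest on the structures optimised at B3LYP-D3(BJ)/def2-SVP, on which the harmonic frequencies are computed at the same level; the four reaction energies are computed at B3LYP-D3(BJ)/def2-SVP for the gas phase; free energy is meant at 298.15 K, with each molecule as an ideal gas at 1 atm; a product that is one molecule has less free motion than the two reactants had, and only the free energy counts that loss of entropy. The hydrogen member has a reaction energy of -69.8 kcal/mol in electronic energy, the bromo member one of -73.9 kcal/mol, so that the bromo member lies 4.1 kcal/mol lower. In free energy the reaction energy of the hydrogen member is -55.5 kcal/mol and that of the bromo member -59.7 kcal/mol: a difference of 4.2 kcal/mol, and the bromo member lies lower. The bromo member's reaction energy less the hydrogen member's equals the energy of an exchange on paper, in which the bromo member's reaction runs forwards and the hydrogen member's backwards. Between electronic energy and free energy the shifts in reaction energy are +14.3 kcal/mol for the hydrogen member, +14.2 kcal/mol for the bromo member; with its sign, the difference is -4.1 kcal/mol before and -4.2 kcal/mol after the change, 0.1 kcal/mol apart. For this class the count runs over 249 pairs, which draw on 147 reactions: a reaction energy shifts by 15.8 kcal/mol in the median, a difference by 0.4 kcal/mol (sizes only); eight in ten differences change by 0.8 kcal/mol at most; a lower member can be named in electronic energy in 101 pairs: in free energy the same member is lower in 63, the other in none, and the call is too close in 38; this pair is one of the pairs counted for the class. If a further pair from the class is to be judged, no correction is applied: the difference in electronic energy is taken over in free energy, and eight times out of ten that misses by 0.8 kcal/mol or less; in 63 of the 101 ranked pairs the lower member stays the same; a difference changes by 0.4 kcal/mol in the median, a reaction energy on its own shifts by 15.8 kcal/mol: at least twice as much; whether the harmonic treatment is right in itself, these counts do not say. This pair: a change of 0.1 kcal/mol in the difference, within the 0.8 kcal/mol that covers eight pairs in ten; and the bromo member keeps the lower reaction energy from electronic energy to free energy.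

How often such an estimate holds was counted on some computed cases of the class; for further cases it may hold less often.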